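The bonds that have to be broken in `O=[C:8]1[O:5][CH:4](O)[CH2:2]1>>O[CH:4]=[CH2:2].O=[C:8]=[O:5]` are C2-C8 and C4-O5. The bonds that change in this step: a carbon-carbon bond breaks, a carbon-oxygen bond breaks, a carbon-carbon single bond becomes a double bond and a carbon-oxygen single bond becomes a double bond; the members of its class, steps that start from one molecule, drawn from two public data sets and recomputed here, share this pattern. Membership goes by the changing bonds and by which of them share an atom, not by what else the molecule bears; the largest member has 9 non-hydrogen atoms. The starting molecule is a lactone, a ring of four atoms running O5, C8, C2, C4 and back to O5. C8 is the carbonyl carbon, with a doubly bonded oxygen outside the ring. C2 is a methylene carbon with two hydrogens, bonded to C8 and C4. C4 carries one hydrogen and a hydroxyl group, and it also bonds to the ring oxygen O5, which gives this carbon two oxygens. O5 has no hydrogen and bonds to C4 and C8. No atom carries a formal charge as drawn. At the saddle point the reacting atoms C2, C4, O5 and C8 form a ring of four atoms. The one molecule comes apart into two. One is vinyl alcohol, where C4-C2 rises to a double bond, with the hydroxyl group and one hydrogen on C4 and a methylene end at C2. The other is carbon dioxide, where C8-O5 rises to a double bond, and C8 now bears two doubly bonded oxygens and nothing else. On geometries from B3LYP-D3(BJ)/def2-SVP throughout: electronic energies in the gas phase, with barriers from the minimum at the reactant end of the path. 28.3 kcal/mol at B3LYP-D3(BJ)/def2-SVP, 33.1 kcal/mol at ωB97M-V/def2-TZVP: this step's barrier moves by +4.8 kcal/mol between the two. Over 99 steps of the class, computed alike, that change has a median of +3.8 kcal/mol; its middle eight tenths run from +1.7 kcal/mol to +5.4 kcal/mol: this step lies inside that span. The rule to carry over to a next step of this class computed alike: barrier at B3LYP-D3(BJ)/def2-SVP plus the class's median gives the barrier at ωB97M-V/def2-TZVP, within 2.1 kcal/mol for eight of ten or more of the steps counted. For this step the sum of 28.3 kcal/mol and the median is 32.1 kcal/mol; the barrier at ωB97M-V/def2-TZVP is 33.1 kcal/mol, 1.0 kcal/mol away, within the allowance; without the median the distance is 4.8 kcal/mol. This step belongs to the 99 steps counted.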